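Where along its path does the saddle point of the step `COC[C@@H:5]1[C:3](=O)[C:7](OC)=[C:2]1OC>>COC/[CH:5]=[C:2](/OC)[C:7](OC)=[C:3]=O` lie, and where does that place stand among the steps of its class?

The bond to be broken is C3-C5, and what has to be made is double-bond order: C3-C7 rises to a double bond, C2-C5 rises to a double bond, and C7-C2 drops to a single bond. As drawn, from left to right, this step is an electrocyclic ring opening of a cyclobutenone to a vinylketene.

The reactant holds a four-membered ring of C2, C3, C5 and C7. Going round it, C5 is bonded to C3, C3 to C7, C7 to C2 and C2 back to C5. C3 is the ketone carbon and carries the carbonyl oxygen. C7 and C2 share the double bond of the ring. C5 is the saturated ring carbon and the stereocentre of the reactant as drawn.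

C3-C5 breaks, so the ring opens, and the product is an open chain that runs from C5 through C2 and C7 to C3 and ends at the oxygen on C3. The carbon-oxygen double bond stands on both sides of the reaction. In the product, C3 is the middle atom of the ketene, doubly bonded to C7 on one side and to its oxygen on the other. C5 is a vinyl carbon, doubly bonded to C2, and the stereocentre is gone. The product's C2-C5 double bond is drawn with a defined geometry.

The groups on the reacting atoms stay where they are. C5 carries a hydrogen and a methoxymethyl group, attached through the methylene carbon of that group. C2, the ring neighbour of C5, carries a methoxy group, attached through oxygen. C7, the ring neighbour of C3, also carries a methoxy group attached through oxygen, and in the product this group sits on the ketene carbon. C3 carries nothing apart from its oxygen and its bonds to the ring. The breaking bond therefore joins the ketone carbon to the carbon with the methoxymethyl group, and each of its two end atoms has a methoxy-bearing carbon as its other ring neighbour.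

At B3LYP-D3(BJ)/def2-SVP in the gas phase: electronic energies, counted from the minimum at the reactant end of the path; a bond's progress is the share made of its change in Wiberg bond order between the path's two ends. 27.3 kcal/mol up to the saddle point, +18.8 kcal/mol from end to end of the path. The saddle point has C3-C5 at 2.28 Å (bond order 0.31). The 632 steps of its class, computed alike, have a median of 59% for how far the breaking bond has come at the saddle point, and eight of ten lie between 56% and 63%; here it is 69%: this step lies over the upper end of that span. Halved at the median of their reaction energies, -1.5 kcal/mol, these steps show a median of 58% at the saddle points of the half with the lower reaction energies and of 60% in the other half: in this class the bonds have come less far at the saddle points of the steps with the lower reaction energies; this step is of the half with the higher reaction energies. Three classes, computed alike and ordered by their median reaction energies, each with that median and, behind it, the median of how far the bonds have come at its saddle points: 57 steps of the kind a 1,3-dipolar cycloaddition of an azomethine imine to an alkyne: -58.7 kcal/mol, 24%; 195 steps of the kind a rearrangement of an isocyanide to a nitrile: -19.3 kcal/mol, 61%; this step's own class, 632 steps: -1.5 kcal/mol, 59%. On a next step of this step's class allow for 4 points to either side of the class's median: eight of ten or more of its steps lie within that; less far the lower that next step's reaction energy.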